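The path starts at its reactant end, where every bond still stands as drawn. The step, with labels on the reacting atoms, is `C1COC([C:9](=[O:8])/[CH:4]=[CH:7]\[O:5][SiH3:2])O1>>C1COC(/[C:9]([O:8][SiH3:2])=[CH:4]/[CH:7]=[O:5])O1`.

As drawn, from left to right, this step is a 1,5-shift of a silyl group between the two oxygens of a silyl enol ether of a 1,3-dicarbonyl compound.

What is the reactant? The molecule carries a five-membered ring of three carbons and two oxygens. One ring carbon stands between the two ring oxygens, and that carbon bears a ketone carbonyl group. The carbonyl carbon is C9 and its oxygen is O8. Besides O8 and the ring carbon, C9 is bonded to C4. C4 and C7 share a double bond, and each of them carries one hydrogen. C7 is bonded to O5, and O5 is bonded to Si2, the silicon of a silyl group with three hydrogens. Across the C4-C7 double bond, C9 and O5 stand cis as drawn.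

Where does the silyl group go? O8-Si2 forms and O5-Si2 breaks in the same step. Three carbons, C9, C4 and C7, lie between the two oxygens in both structures, and the silyl group passes from one end of that chain to the other.

What happens inside the chain? C9-C4 rises to a double bond and C4-C7 drops to a single bond. C7-O5 rises to a double bond and O8-C9 drops to a single bond.

What is the product, then? C7 carries one hydrogen and a doubly bonded O5, which makes it an aldehyde group. C9 bears the ring carbon and O8, and O8 bears the silyl group. C4 carries its hydrogen and links C9 to C7. Across the C9-C4 double bond, O8 and C7 stand cis as drawn. The five-membered ring comes through the step with each of its bonds as drawn in the reactant.

How far along the way from this reactant to this product does the saddle point lie, and where does that place the step among its class?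

How far a bond has come means the share that it has made of its change in Wiberg bond order between the path's two ends; energies are electronic, at B3LYP-D3(BJ)/def2-SVP, in the gas phase, counted from the minimum at the reactant end of the path. 5.2 kcal/mol is the barrier, -0.5 kcal/mol the reaction energy. At the saddle point O8-Si2 measures 1.92 Å (bond order 0.46) and O5-Si2 measures 1.91 Å (bond order 0.47).

On the mean the two forming and breaking bonds have come 49% of their way at the saddle point; the 49 steps of its class computed alike show a median of 50%, eight of ten between 49% and 50%: this step lies at the lower edge of that span, within a point of its end. These steps split at their median reaction energy, +0.7 kcal/mol: the less uphill half has its saddle points at a median of 50%, the other half at 50%: within a point of each other: in this class the two halves do not part; this step is of the less uphill half. Over 167 classes computed alike the classes' saddle points lie at a median of 26% in the most downhill third of the classes, by their median reaction energies (-107.9 kcal/mol to -35.0 kcal/mol), of 39% in the middle third and of 51% in the third at the uphill end (-7.8 kcal/mol to +38.4 kcal/mol); this step's class, at +0.7 kcal/mol, stands in the last third; for related steps textbooks know this direction, the more downhill the earlier the saddle point, as the Hammond postulate. Within one point of the median of this step's class: there lie eight of ten or more of its steps, and so much a next step of the class has to allow for.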